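The two reactants are carbon monoxide, `[C-:5]#[O+:8]`, and `[H]/N=[C:6](/ON)[C:3]#N`. In the second, C6 is the carbon of a carbon-nitrogen double bond; it bears an aminooxy group through oxygen and the cyano group through C3. In the product, `[H]/N=[C:6](/ON)[C:5](=[O:8])[C:3]#N`, the carbon of the monoxide stands between these two atoms as a carbonyl carbon. Two bonds are new, and one is given up: C6-C5 forms, C5-C3 forms, and C6-C3 breaks. The three reacting carbon atoms make up a ring of three at the saddle point.

From the structures the forecaster reasoned that the lone pair on C5 would attack C6, which it thought to be the electrophilic site. It expected this contact to be the easiest one electronically, and it reasoned that the electron density built up there would push the cyano group across to C5. C6-C5 should therefore be the more developed of the two new bonds, with C5-C3 expected to be long. The forecaster judged the cyano group a willing migrating group that could carry partial negative charge. It also reasoned that giving up a carbon-carbon bond with no catalyst would cost a lot of energy.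

Bond orders (Wiberg, IAO basis) and IAO charges are ours, at B3LYP-D3(BJ)/def2-SVP on the geometries of the RGD1 data set. The saddle point and the energies are that set's own: electronic energies at B3LYP-D3/TZVP in the gas phase, each side as the set optimised it, each molecule on its own. The set assigned the saddle point to this reaction with a trained classifier, and it reports no path followed from it at a DFT level.

How long are the three bonds of the ring? The saddle point shows C6-C5 at 1.59 Å and C5-C3 at 2.36 Å and C6-C3 at 1.98 Å at the transition state. On the contact to C6: the forecast of 1.90 Å for C6-C5 was 0.31 Å too long. On the contact to C3: the forecast of 2.20 Å for C5-C3 was 0.16 Å too short. How far has each bond come? In bond orders, C6-C5 has made 88% of its change in bond order, and C5-C3 has made 15% of its change in bond order. On the two new bonds: the blind forecast that C6-C5 would be further along than C5-C3 at the transition state holds: at the transition state, C6-C5 is further along than C5-C3. For the bond that is given up, C6-C3 has made 60% of its change in bond order at the transition state. Where does the charge sit on the migrating carbon? The calculation gives C3 with a charge of -0.18 e, beside C6 with a charge of 0.37 e. Over the ring, on average the three forming and breaking bonds stand at 55% of their change in bond order, and this is a central transition state.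

How high is the climb? The calculation gives a barrier of 68.8 kcal/mol above the separate reactants. On this height: the blind forecast of 42.0 kcal/mol for the barrier was 26.8 kcal/mol too low. The two sides compare with a reaction energy of 1.4 kcal/mol. For the way back the calculation gives a 67.4 kcal/mol reverse barrier above the product.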